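Notes to self, for later. The forecaster had the drawn structures, the list of bonds that change and the question, and it had none of the calculated numbers.

The step as drawn: `c1cc(ccc1C(C)(C)C)CNC(=O)c1[c:3](c(nn1C)CC(F)(F)F)[Cl:4].c1c[n-:9]cc1>>c1(CC(F)(F)F)[c:3](c(n(C)n1)C(=O)NCc1ccc(C(C)(C)C)cc1)-[n:9]1cccc1.[Cl-:4]`

The substrate is a pyrazole with a methyl group on one ring nitrogen. C3 bears Cl4 and stands between the ring carbon with the trifluoroethyl group and the ring carbon with the carboxamide. The pyrrolide is a five-membered ring with a formal negative charge on N9. Two bonds change: C3-N9 forms and C3-Cl4 breaks.

What happens here is an attack by an anion on an aromatic carbon that carries a halogen.

The forecaster judged C3 to be a poor site for attack. It reasoned that the ring had no nitro-type group able to hold a full negative charge. Some help was expected from the carboxamide carbonyl, the trifluoroethyl group and the ring nitrogens. The forecaster concluded that a stable addition intermediate was unlikely and expected a single concerted step. The forecaster thought the pyrrolide a modest nucleophile with its charge spread over its ring. In the gas phase it should be reactive all the same. The pyrrolide was expected to sit tightly against the amide hydrogen at the outset. Loosening that contact to reach C3 should add to the barrier. From these points the forecaster inferred its barrier.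

On the geometry, the forecaster reasoned that a concerted transition state on an unactivated ring should be fairly advanced. It expected both bonds to be substantially engaged. C3-N9 should be well developed because the ring would accept charge poorly. C3-Cl4 was expected to be clearly stretched.

The origin of the geometries and energies is OrbMol v2, which is a neural network potential.

Barriers start from the partners' complex, in gas-phase free energy (low modes after Grimme, 298 K, 1 atm).

For this step the calculation returns a 30.3 kcal/mol barrier. The blind forecast of 32.0 kcal/mol for the barrier lies 1.7 kcal/mol over the calculated value. A single conformer and arrangement of the partners was followed, and a lower one may exist.

The whole step comes with a reaction energy of -33.6 kcal/mol from one end of the path to the other, the products staying together as one complex.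

Now the saddle point itself. Bond orders (Wiberg) and charges were taken from GFN2-xTB. Between the two partners, the pyrrolide has given up electron density at the saddle point, and the substrate has taken up electron density at the saddle point.

Next, the carbon-nitrogen bond, where the optimised structures have C3-N9 of length 1.41 Å at the product end of the path. Beside it stand a bond order of 0.44 for C3-N9 in the transition state and a C3-N9 distance of 1.90 Å in the transition state. The guess of 1.80 Å for C3-N9 is 0.10 Å shorter than the calculated value.

Now the bond to chlorine, which the calculation puts at a C3-Cl4 distance of 1.71 Å in the path's first minimum. The other picture carries a bond order of 0.86 for C3-Cl4 at the transition state and a C3-Cl4 distance of 1.82 Å at the transition state. The guess of 2.20 Å for C3-Cl4 is 0.38 Å longer than the calculated value. The potential was fitted to ωB97M-V in def2-TZVPD. To match DFT on steps of this kind, the energy of the saddle point was lowered by three tenths of a kcal/mol. Not drawn is a hydrogen bond at the start, from a hydrogen on nitrogen of the substrate to N9.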